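Let us begin with what the forecaster has in front of it: the structures, the bonds that change, the level, the medium and the question asked. It has no number from the calculation, neither an energy nor a length. Here is the drawing, with the labels we shall use: `O=[C:7]1[C@@H:2]2C[C@@H](c3ccncc3)[C@@H:6]([CH:3]=[CH:4]2)[O:1]1>>O=[C:7]=[O:1].c1cc([C@@H]2C[CH:2]=[CH:4][CH:3]=[CH:6]2)ccn1`. As drawn, from left to right, this step is a retro-Diels-Alder loss of carbon dioxide from the bicyclic adduct of a 2-pyrone and an alkene.

Let us read the left side slowly. The reactant is a bicyclic lactone with C2 and C6 as its bridgeheads. One bridge holds C7, which carries the carbonyl oxygen, and the ring oxygen O1, with C7 bonded to C2 and O1 bonded to C6. A second bridge is the double bond C4-C3, with C4 on C2 and C3 on C6. The third runs from C2 through a methylene group and the carbon bearing the pyridyl group to C6. On the right, carbon dioxide stands apart and the six-membered ring carries two double bonds. C2-C7 and C6-O1 break. C2-C4 rises to a double bond, C3-C6 rises to a double bond, C4-C3 drops to a single bond, and O1-C7 rises to a double bond.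

The forecaster reasoned from this drawing toward a barrier. It reasoned that the new diene would be conjugated and nothing beyond that. It concluded that the driving force should be weak, and it expected a barrier to match. The forecaster expected the two breaking bonds to differ. It argued that the carbon-oxygen bond should be the more polarizable of the two. It reasoned too that the carbonyl should stabilise the partial charge developing on O1. Both points should stretch the carbon-oxygen bond further than the carbon-carbon bond at the transition state. The forecaster pictured both bonds well stretched and the new diene partly formed. It concluded that the transition state should be central.

Now to the calculation. The optimised saddle point has a single imaginary frequency of 505i cm-1. On the board we write C2-C7 at 1.53 Å at the reactant end of the path, and beside it C2-C7 at 1.78 Å at the transition state. The forecast of 2.15 Å for C2-C7 was 0.37 Å too long. For the carbon-oxygen bond we add C6-O1 at 1.45 Å at the reactant end of the path, and next to that C6-O1 at 2.20 Å at the transition state. The forecast of 2.25 Å for C6-O1 was 0.05 Å too long, which counts as a hit.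

By bond order is meant the Wiberg bond order in the IAO basis, by charge the IAO charge, at B3LYP-D3(BJ)/def2-SVP. With that settled, we ask how far each bond has come. The saddle point shows C2-C7 with a bond order of 0.60 at the transition state and C6-O1 with a bond order of 0.26. As for progress, C2-C7 stands at 36% of its change in bond order, and C6-O1 stands at 71% of its change in bond order. On average the two breaking bonds stand at 54% of their change in bond order, and the step has a synchronicity of 0.68 at the transition state. The blind forecast that the transition state would be central holds: the saddle point is central. Along the path the bonds change in one stage, and along the path C2-C7 lags behind C6-O1. We add one entry on the motion at the saddle point: of the stretching of the two breaking bonds in the imaginary mode, C2-C7 makes up 64%. Around the ring we have C2-C4 with a bond order of 1.27 at the transition state, C3-C6 with a bond order of 1.44 and C4-C3 with a bond order of 1.44. The departing fragment has O1-C7 with a bond order of 1.51.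

Now we turn to the energy. Energies are given in electronic energy at ωB97M-V/def2-TZVP//B3LYP-D3(BJ)/def2-SVP in the gas phase, unless something else is named, and a barrier is counted from the reactant at its lowest located minimum. For the step as a whole we write down a -2.0 kcal/mol reaction energy in electronic energy between the separate, relaxed molecules of the two sides at ωB97M-V/def2-TZVP//B3LYP-D3(BJ)/def2-SVP in the gas phase. Then we ask what surroundings do to the climb. Going from the gas phase to a conductor-like polarizable continuum model of acetonitrile at B3LYP-D3(BJ)/def2-SVP, in electronic energy, lowers the barrier, counted from the reactant at its lowest located minimum, by 2.1 kcal/mol. Beside that entry we note that going from the gas phase to the SMD (solvation model based on density) continuum model of toluene at B3LYP-D3(BJ)/def2-SVP, in electronic energy, moves the barrier, counted from the reactant at its lowest located minimum, by 0.8 kcal/mol, which counts as about the same. Last comes the climb itself, method by method. With the saddle point and the minima on both sides kept as optimised at B3LYP-D3(BJ)/def2-SVP, the barrier in electronic energy above the reactant at its lowest located minimum in the gas phase comes to 31.9 kcal/mol at B3LYP-D3(BJ)/def2-SVP, 31.1 kcal/mol at B3LYP/6-31G(d), 31.1 kcal/mol at B3LYP-D3(BJ)/6-31G(d), 41.2 kcal/mol at M06-2X/6-31G(d) and 38.8 kcal/mol at ωB97M-V/def2-TZVP. The blind forecast of 37.0 kcal/mol for the barrier in electronic energy above the reactant at its lowest located minimum at ωB97M-V/def2-TZVP//B3LYP-D3(BJ)/def2-SVP in the gas phase was 1.8 kcal/mol too low, which counts as a hit.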